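Where on its path does the saddle point of this step lie, and how does that stand among the steps of its kind?

Let us begin with what sits on the reacting atoms in `O=c1o[cH:7][cH:9][cH:3][cH:5]1.O=[N+]([O-])c1ccc([C:8]#[CH:6])cc1>>O=C1O[C@H:7]2[CH:9]=[CH:3][C@@H:5]1[C:8](c1ccc([N+](=O)[O-])cc1)=[CH:6]2`. In the ring on the left, C7 carries one hydrogen and is bonded to the ring oxygen, while C5 carries one hydrogen and is bonded to the carbonyl carbon of the ring ester. Between them stand C9 and C3, each bearing a single hydrogen. In the other molecule, C6 is the terminal alkyne carbon and carries a hydrogen, and C8 carries a phenyl ring, which has a nitro group para to the alkyne. As drawn, from left to right, this step is a Diels-Alder reaction of a 2-pyrone with an alkyne.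

Now let us go through the drawing atom by atom. The pyrone is a six-membered ring of five carbons and one oxygen. Its reacting carbons run as a chain from C7 through C9 and C3 to C5, and the alkyne offers C6 and C8. Two bonds form between the molecules: C5-C8 and C7-C6. The end of the chain next to the carbonyl carbon thus bonds to the alkyne carbon that bears the phenyl ring, and the end next to the ring oxygen bonds to the alkyne carbon that bears hydrogen. Within the old ring, C3-C9 rises to a double bond, and C5-C3 and C9-C7 each drop to a single bond. In the alkyne, C8-C6 goes from a triple bond to a double bond.

Look next at what the product has at these atoms. C5 now has four neighbours: its hydrogen, C3, the carbonyl carbon and C8. C7 also has four: its hydrogen, C9, the ring oxygen and C6. These two atoms are the bridgeheads of the product, joined by three bridges of two atoms each: C3 and C9, C8 and C6, and the carbonyl carbon with the ring oxygen. The phenyl ring with its nitro group stays on C8, and the hydrogen stays on C6. Every atom of both molecules stands in the product.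

A bond's progress is the share made of its change in Wiberg bond order from end to end of the path; the energies, electronic, in the gas phase, at B3LYP-D3(BJ)/def2-SVP, count from the complex of the two partners. 24.3 kcal/mol up to the saddle point, -29.3 kcal/mol from end to end of the path. At the saddle point C5-C8 measures 2.56 Å (bond order 0.20) and C7-C6 measures 1.98 Å (bond order 0.47). There the two forming bonds have come 34% of their way on the mean; in its class, 157 steps computed alike, the median is 33% and eight of ten lie between 31% and 35%: this step lies at the upper edge of that span, within a point of its end. These steps split at their median reaction energy, -31.9 kcal/mol: the more downhill half has its saddle points at a median of 32%, the other half at 34%: in this class the bonds have come less far at the saddle points of the more downhill steps; this step is of the less downhill half. Three classes computed alike, in the order of their median reaction energies, each with that median and with the median of how far the bonds have come at its saddle points: a 1,3-dipolar cycloaddition of a nitrile imine to an imine, 39 steps: -52.4 kcal/mol, 21%; this step's class, 157 steps: -31.9 kcal/mol, 33%; a [2+2] cycloreversion of a 4-alkylidene beta-lactone to two ketenes, 53 steps: +24.5 kcal/mol, 57%. Eight of ten or more of the steps of this step's class keep within 2 points of its median; allow for as much on a next step of the class; less far the more downhill that next step is.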